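The bonds to be made and broken are labelled on the atoms of the reaction as drawn, `O=C1CC[N+:9](=[CH2:8])[N-:7]1.CNC(=O)[CH:4]=[CH2:1]>>CNC(=O)[C@H:4]1[CH2:8][N:9]2CCC(=O)[N:7]2[CH2:1]1`. The step drawn here, read from left to right, is a 1,3-dipolar cycloaddition of an azomethine imine to an alkene. The azomethine imine is built on a five-membered ring of two adjacent nitrogens and three carbons, of which one is a carbonyl carbon and two are methylene groups. N9 bears the formal positive charge and a double bond to C8, a methylene carbon outside the ring. N7 bears the formal negative charge and is bonded to N9 and to the carbonyl carbon of the ring. The alkene has a methylcarbamoyl group and one hydrogen on C4, and C1 is its methylene end. On the product side, C8-C4 is a new bond and N7-C1 is a new bond. C8-N9 drops to a single bond, and C4-C1 drops to a single bond. The product is a neutral molecule of two fused five-membered rings that share the nitrogen-nitrogen bond. N7 is now bonded to N9, the carbonyl carbon and C1, with no formal charge on it or on N9. C4 is a stereocentre, drawn as one configuration, and bears the methylcarbamoyl group, one hydrogen, C8 and C1. Both levels are run on one set of geometries, from B3LYP-D3(BJ)/def2-SVP; electronic energies in the gas phase are used throughout; reaction energies are differences between the separate, relaxed molecules of the two sides. This step's reaction energy reads -44.4 kcal/mol at B3LYP-D3(BJ)/def2-SVP and -46.0 kcal/mol at ωB97M-V/def2-TZVP; the shift is -1.6 kcal/mol. In this class, with 238 steps counted, the shift has its median at -1.9 kcal/mol; -2.9 kcal/mol to -0.7 kcal/mol holds eight of ten; this step is among those counted and lies inside that span. Given a further step of the class, its reaction energy at B3LYP-D3(BJ)/def2-SVP less 1.9 kcal/mol stands for the one at ωB97M-V/def2-TZVP, allowing 1.2 kcal/mol, that span's farthest reach from its median; the margin tells how well the one level can stand in for the other in this class, not how accurate either is. On this step: -44.4 kcal/mol less 1.9 kcal/mol gives -46.3 kcal/mol, where ωB97M-V/def2-TZVP gives -46.0 kcal/mol, 0.3 kcal/mol away, inside the margin.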